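What does this step do: `[H]/N=[C:3](/[N:2]=[C:6](C)C)[C:7](C)=O>>C[C:7](=O)[C:6](C)(C)[N:2]=[C:3]=N`?

Start with what stands on the atoms that take part. C3 has three neighbours: an imine nitrogen bearing one hydrogen, joined by a double bond; N2, joined by a single bond; and C7, joined by a single bond. C7 is the carbonyl carbon of an acetyl group, so it holds an oxygen by a double bond and a methyl group by a single bond. N2 has two neighbours, C3 and C6, and its double bond runs to C6. C6 bears two methyl groups, which complete its set of neighbours. The molecule is neutral and open-chain, with N2 as the link between C3 and C6.

Steps of two public data sets, computed anew, with the same pattern of forming, breaking and order-changing bonds between the same elements make up its class.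

Now take the step itself. One bond forms and one breaks. C7-C6 forms, and C3-C7 breaks. The acetyl group leaves C3 and ends on C6, on the other side of N2. Two other bonds change their order. C3-N2 rises to a double bond, and C6-N2 drops to a single bond. At the saddle point, the reacting atoms C3, N2, C6 and C7 form a ring of four atoms. The product is a carbodiimide: C3 now bears just two neighbours, N2 and the nitrogen with its hydrogen, each joined by a double bond. C6 now carries four single bonds, to N2, to C7 and to its two methyl groups.

Geometries from B3LYP-D3(BJ)/def2-SVP; on them electronic energies in the gas phase, barriers from the minimum at the reactant end of the path. From B3LYP/def2-SVP to B3LYP-D3(BJ)/def2-SVP this step's barrier goes from 77.8 kcal/mol to 76.0 kcal/mol: by -1.8 kcal/mol. That move has a median of -0.6 kcal/mol in its class (135 steps computed alike) and runs from -1.4 kcal/mol to +0.3 kcal/mol in eight of ten: this step lies under the lower end of that span. The barrier at B3LYP/def2-SVP with the class's median added came within 0.9 kcal/mol of the barrier at B3LYP-D3(BJ)/def2-SVP in eight of ten or more of these steps: allow for as much on a next step of the class. On this step itself 77.8 kcal/mol with the median added gives 77.2 kcal/mol, 1.2 kcal/mol from the 76.0 kcal/mol at B3LYP-D3(BJ)/def2-SVP: outside that allowance; with nothing added the two barriers lie 1.8 kcal/mol apart; this step is itself among the 135 steps counted.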